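Structures first, nothing else yet. The reaction as drawn is `C[CH2:1][OH:9].CCC[N:6]=[C:3](C)C>>C[CH:1]=[O:9].CCC[NH:6][CH:3](C)C`. C1 carries a methyl group, the oxygen O9, the hydrogen H1 and one further hydrogen. O9 carries the hydrogen H9. C3 carries two methyl groups and a double bond to N6. N6 carries a propyl chain. C1 and O9 sit in one molecule, C3 and N6 in the other. The step drawn here, read from left to right, is an uncatalysed transfer of two hydrogens from an alcohol to an imine.

Now I read off the changes. Two bonds form: H1-C3 and H9-N6. Two bonds break: H1-C1 and O9-H9. So H1 goes from C1 to C3, and H9 goes from O9 to N6. Each of the two hydrogens has to cross from one molecule to the other. C1-O9 rises to a double bond. C3-N6 drops to a single bond. C1 keeps its other hydrogen. The methyl groups on C1 and C3 stay as drawn. N6 keeps its propyl chain.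

I fix my terms before I go on. Energies are given in electronic energy at B3LYP-D3(BJ)/def2-SVP in the gas phase and a barrier is counted from the complex of the two partners, unless something else is named. By bond order is meant the Wiberg bond order in the IAO basis.

I keep four distances in view: H1-C3, H9-N6, H1-C1, O9-H9. Where do H9 and H1 stand near the start of the stretch? The point at 5% of the stretch of the path in which the bonds change has an electronic energy at B3LYP-D3(BJ)/def2-SVP in the gas phase of 15.4 kcal/mol above the complex of the two partners, with 1.89 Å for H1-C3 (bond order 0.05), 1.56 Å for H9-N6 (0.18), 1.10 Å for H1-C1 (0.89), 1.00 Å for O9-H9 (0.70).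

I take the two breaking bonds, O9-H9 and H1-C1, and the two forming bonds, H9-N6 and H1-C3. Do they change together or one after the other? Along the path O9-H9 changes before H1-C1. Along the path H1-C3 lags behind H9-N6. I take H9 now. O9-H9 is half changed at 32% of the stretch of the path in which the bonds change, and H9-N6 is half changed at 32% of that stretch. Then I take H1. H1-C1 is half changed at 48% of that stretch, and H1-C3 is half changed at 50% of that stretch. The path has a single stage.

Where does the transition state lie? The four forming and breaking bonds have made 53% of their change in bond order at the transition state, on average: by that measure (under 40% early, over 60% late) it is central; where it lies on the way, in per cent of the stretch, is another measure.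

I return to H9 and H1, each between its two neighbours. The point at 42% of the stretch of the path in which the bonds change has an electronic energy at B3LYP-D3(BJ)/def2-SVP in the gas phase of 32.1 kcal/mol above the complex of the two partners, with 1.55 Å for H1-C3 (bond order 0.30), 1.10 Å for H9-N6 (0.66), 1.27 Å for H1-C1 (0.60), 1.46 Å for O9-H9 (0.23).

At 42% of that stretch the path is not yet at its end: the energy there lies 28.6 kcal/mol above the minimum at the product end of the path. The calculation finds a reaction energy of 3.5 kcal/mol between the minima at the two ends of the path, in electronic energy at B3LYP-D3(BJ)/def2-SVP in the gas phase.

How high is the barrier? What the calculation gives is a 32.1 kcal/mol barrier above the complex of the two partners, in electronic energy at B3LYP-D3(BJ)/def2-SVP in the gas phase. Beside it stands a 37.2 kcal/mol barrier above the complex of the two partners, in electronic energy at ωB97M-V/def2-TZVP//B3LYP-D3(BJ)/def2-SVP in the gas phase.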